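Student: For the step `CO[C@]([C@H]1O[C@@H](c2c(cccc2)Br)[C@@H]2[C@@H](C(=C)C)CC=C(C)[C@]12O)([NH2+:3]CCC)[O-:10].c1cc[nH:9][c:4](c1)=[O:8]>>c1(ccccc1[C@@H]1O[C@@H]([C@@]2([C@H]1[C@H](CC=C2C)C(C)=C)O)[C@]([OH:10])([NH:3]CCC)OC)Br.c1c[c:4]([n:9]cc1)[OH:8]`, what is the barrier, and how far have the bonds to H3 and H9 changed at the saddle point?

Tutor: The first thought of a forecaster who saw only the structures was that the pyridone would bridge the two charged atoms of the substrate. The forecaster pictured one cycle in which N9 and O8 of the pyridone would face O10 and N3. The forecaster reasoned that nothing would screen the adjacent oxyanion and ammonium centre. It thought that neutralising them should release a lot of energy. It expected that gain to outweigh the price of the hydroxypyridine form. It judged the oxyanion a very strong base and the ammonium hydrogen strongly acidic. The forecaster concluded that the barrier should come mainly from pressing the two contacts together and moving both hydrogens in concert.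

The same reasoning went on to the lengths. The forecaster argued that the oxyanion was very basic and the hydrogen on N9 fairly acidic. It therefore expected N9-H9 to be clearly stretched at the saddle point. It pictured H3 about equally shared between N3 and O8. H3-O8 should be clearly longer there than a finished hydroxyl bond.

In kind, the step is a proton relay by way of 2-pyridone that turns a zwitterionic tetrahedral adduct into the neutral form.

Now read the drawing itself. In the reactants O10 carries the negative charge and N3 the positive one. H9 sits on N9 of the pyridone, and O8 is the oxygen double-bonded to C4. In the products O10 bears the former H9, O8 bears the former H3, and N3 carries no charge. The ring partner now has a hydroxyl group on C4 and a bare N9. Four bonds are at stake: O10-H9 and H3-O8 form, and N3-H3 and N9-H9 break.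

The numbers need a word on where they come from.

Behind energies and structures stands a neural network potential, OrbMol v2. Barriers count from the reactant-side minimum, in gas-phase electronic energy, unless said otherwise; at the start of the path the molecules lie together as a single complex.

How high, then, is the step? The calculation gives it a barrier of 4.8 kcal/mol. The blind forecast of 3.0 kcal/mol for the barrier ended up 1.8 kcal/mol too low. The path began from one initial conformer.

How far have the bonds changed at the saddle point? The Wiberg bond orders come from GFN2-xTB. On the substrate's atoms O10 and N3, the computed structure shows O10-H9 with a bond order of 0.53 in the transition structure and N3-H3 with a bond order of 0.64. On the pyridone's atoms N9 and O8, the same structure shows N9-H9 with a bond order of 0.34 and H3-O8 with a bond order of 0.24. The ring bond to O8 appears as O8-C4 with a bond order of 1.36.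

Now the lengths, beginning with the substrate. For O10, the computation finds O10-H9 of length 0.99 Å at the end of the path and O10-H9 measuring 1.14 Å in the transition state. For N3 the computed structures have N3-H3 of length 1.05 Å at the start of the path and N3-H3 measuring 1.13 Å at the transition state.

On the pyridone, N9 gives an N9-H9 length of 1.05 Å at the reactant end and N9-H9 measuring 1.37 Å at the saddle. The forecast of 1.30 Å for N9-H9 lay 0.07 Å too short.

That leaves O8, with H3-O8 of length 1.00 Å at the product end and H3-O8 measuring 1.42 Å in the transition state. The guess of 1.30 Å for H3-O8 was 0.12 Å too short. By both bond order and length, H3 stays closer to N3 at the saddle point than the guess of about equal sharing had it. The potential imitates ωB97M-V with def2-TZVPD. The energy of the saddle point was lowered by three tenths of a kcal/mol, to agree with DFT on related steps.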